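`Br/[CH:8]=[CH:3]/[CH:2]=[CH2:1].O=C1C=C(F)C(=O)[CH:6]=[CH:9]1`

Student: How high is the barrier when these two molecules join, and what does the transition state look like?

Tutor: Let us begin with the first thought of someone who saw only the drawings. The forecaster reasoned that the four-carbon chain would add across one double bond of the ring in a single event. To the forecaster the ring compound should take up electrons readily, because both carbons of the attacked double bond stand next to carbonyl groups. It thought that the fluorine on the other double bond would pull further in the same direction. The forecaster judged the bromine-bearing chain to be only weakly activated. It reasoned that the chain would also have to coil up from its extended shape, which should add to the cost. From these two sides the forecaster inferred a barrier that should stay within easy reach yet carry a surcharge from the chain. On the lengths, the forecaster argued that C1 should be the freer and more nucleophilic end, so that its new bond would be the shorter one at the saddle point. It thought that the bromine on C8 would hold the other new bond back. The forecaster assumed a strong release of energy, so it expected a transition state that would still look like the starting molecules.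

Now the structures themselves, and then the calculation. For the names, partner A is `[CH2:1]=[CH:2]/[CH:3]=[CH:8]/Br`, which bears C1, C2, C3 and C8, and partner B is `O=C1[CH:9]=[CH:6]C(=O)C(F)=C1`, which bears C6 and C9. As drawn, C1-C6 forms and C8-C9 forms, so a new six-membered carbon ring is fused onto the ring that was already there. C2-C3 rises to a double bond, while C1-C2 drops to a single bond, C3-C8 drops to a single bond and C6-C9 drops to a single bond. The reacting atoms make a ring of six atoms at the transition state, and the arrangement is endo.

Geometry comes before energy. C1 carries two hydrogens and no other substituent. The optimised saddle point has a C1-C6 distance of 2.13 Å at the transition state. The forecast of 2.15 Å for C1-C6 is 0.02 Å longer than the calculated value and counts as a hit. C8 is the carbon that carries bromine. The same structure shows a C8-C9 distance of 2.33 Å. For this second contact, the forecast of 2.40 Å for C8-C9 is 0.07 Å longer than the calculated value and counts as a hit. The motion across the saddle point is marked by a single imaginary frequency of 428i cm-1.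

The next question is how far the bonding has come. A word on definitions: charges are IAO charges and bond orders are Wiberg bond orders in the IAO basis, at B3LYP-D3(BJ)/def2-SVP. In these terms C1-C6 has made 40% of its change in bond order at the transition state, and C8-C9 has made 31% of its change in bond order. Put into one figure, on average the two forming bonds stand at 35% of their change in bond order. Regarding the place of the saddle point along the way: the blind forecast that the transition state would be early holds: the transition state is early. Some electron density has also moved between the molecules, because partner A has given up 0.17 e of charge at the transition state.

Only now do we need energies, and their convention is this: the level is B3LYP-D3(BJ)/def2-TZVP//B3LYP-D3(BJ)/def2-SVP in the gas phase and the energies are given in electronic energy, unless something else is named; a barrier is counted from the separated molecules. The reaction as a whole comes with a -35.9 kcal/mol reaction energy in electronic energy between the separate, relaxed molecules of the two sides at B3LYP-D3(BJ)/def2-TZVP//B3LYP-D3(BJ)/def2-SVP in the gas phase. With the basis of the geometry the calculation finds a barrier of 7.2 kcal/mol in electronic energy above the separated molecules at B3LYP-D3(BJ)/def2-SVP in the gas phase. That figure can be taken apart, for the 21.3 kcal/mol of electronic energy to distort partner A, the 10.6 kcal/mol of electronic energy to distort partner B and the electronic interaction energy of -24.7 kcal/mol between them add up to the barrier of 7.2 kcal/mol in electronic energy above the separated molecules at B3LYP-D3(BJ)/def2-SVP in the gas phase. Your question about the height is answered by a barrier of 11.3 kcal/mol in electronic energy above the separated molecules at B3LYP-D3(BJ)/def2-TZVP//B3LYP-D3(BJ)/def2-SVP in the gas phase. The blind forecast of 15.0 kcal/mol for the barrier in electronic energy above the separated molecules at B3LYP-D3(BJ)/def2-TZVP//B3LYP-D3(BJ)/def2-SVP in the gas phase lies 3.7 kcal/mol over the calculated value. With the geometries unchanged, a better level, ωB97M-V/def2-TZVP, gives this step a barrier of 14.3 kcal/mol and a reaction energy of -44.7 kcal/mol.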